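The groups at the reacting atoms can be read off `N#Cc1ccc(-c2ccc[n:6][c:7]2[N:8]=[N+:3]=[N-:9])cc1>>N#Cc1ccc(-c2ccc[n:6]3[c:7]2[n:8][n:3][n:9]3)cc1`: an azide chain of N8, N3 and N9 sits on C7, and C7 is a carbon of a pyridine ring, bonded directly to the ring nitrogen N6. The step drawn here, read from left to right, is an azide-tetrazole ring closure.

In the reactant, C7 has three neighbours: the ring nitrogen N6, the azide nitrogen N8, and a ring carbon that carries a para-cyanophenyl group. That aryl group is therefore attached right next to the azide-bearing carbon, and its cyano group stands at the far end of the benzene ring, remote in connectivity from every reacting atom. N6 carries no substituent in the reactant, and its other ring neighbour is a carbon bearing hydrogen. Two further ring carbons bearing hydrogen complete the pyridine ring. Within the azide chain, N8 is bonded to C7 and doubly bonded to N3; N3 is drawn with a formal positive charge, and the terminal atom N9 with a formal negative charge.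

The product is an isomer of the reactant, and the two ends differ in how the nitrogen chain is attached. The new bond is N6-N9, which joins the end of the chain to the ring nitrogen, so a ring closes. That ring is five-membered and consists of N6, C7, N8, N3 and N9: four nitrogens and one carbon. It shares N6 and C7 with the six-membered ring, so the product holds a fused bicycle of nine ring atoms, and the para-cyanophenyl group stays on the same carbon throughout. C7-N8 gains double-bond character, and the drawn product carries no formal charges. N6 now has three ring bonds and stands at the fusion of the two rings. No bond is drawn as broken: N8, N3 and N9 remain linked in the same sequence, and N9 gains N6 as a second neighbour. The cyanophenyl ring and its cyano group are drawn alike on both sides of the arrow.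

Counted from the minimum at the reactant end of the path, the energies are electronic, at B3LYP-D3(BJ)/def2-SVP in the gas phase; how far a bond has come is measured by the share made of its change in Wiberg bond order from end to end of the path. This step's barrier is 19.5 kcal/mol and its reaction energy -0.9 kcal/mol. The saddle point in numbers: N6-N9 2.01 Å (bond order 0.42). The 382 steps of its class, computed alike, have a median of 36% for how far the forming bond has come at the saddle point, and eight of ten lie between 23% and 39%; here it is 34%: this step lies inside that span. These steps split at their median reaction energy, +0.9 kcal/mol: the half with the lower reaction energies has its saddle points at a median of 25%, the other half at 38%: in this class the bonds have come less far at the saddle points of the steps with the lower reaction energies; this step is of the half with the lower reaction energies. Three classes computed alike, in the order of their median reaction energies, each with that median and with the median of how far the bonds have come at its saddle points: 67 steps of the kind a diimide reduction of an alkyne: -89.5 kcal/mol, 15%; 614 steps of the kind a hetero-Diels-Alder reaction of a diene with a heterodienophile: -15.4 kcal/mol, 43%; this step's own class, 382 steps: +0.9 kcal/mol, 36%. On a next step of this step's class allow for 13 points to either side of the class's median: eight of ten or more of its steps lie within that; less far the lower that next step's reaction energy. At the more reliable ωB97M-V/def2-TZVP the median reaction energy for this step's class would be about -5 kcal/mol in place of +0.9 kcal/mol, so over half of the steps counted for it are downhill, not uphill.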